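How high is the barrier of the step `O=[C:8]1[C@H:6]2[C@@H](c3ccco3)C[C@H:2]([CH:1]=[CH:4]2)[O:5]1>>O=[C:8]=[O:5].c1coc([C@H]2C[CH:2]=[CH:1][CH:4]=[CH:6]2)c1`, and where does it stand among the steps of its class? C6 carries the lactone carbonyl carbon C8, the alkene carbon C4 and a ring carbon bearing a furan ring, while C2 carries the lactone oxygen O5, the alkene carbon C1 and a methylene group. The step drawn here, read from left to right, is a retro-Diels-Alder loss of carbon dioxide from the bicyclic adduct of a 2-pyrone and an alkene. In `O=[C:8]1[O:5][C@H:2]2[CH:1]=[CH:4][C@@H:6]1[C@@H](c1ccco1)C2`, C6 and C2 are the bridgeheads of a bicycle with three bridges of two atoms each: C8 with O5, C4 with C1, and the furan-bearing carbon with the methylene group. Two bonds break, C6-C8 and C2-O5, and the lactone bridge leaves as carbon dioxide, `O=[C:8]=[O:5]`, in which O5-C8 rises to a double bond. In the carbon ring, C4-C1 drops to a single bond, and C6-C4 and C1-C2 each rise to a double bond. What is new in `[CH:1]1=[CH:2]C[C@H](c2ccco2)[CH:6]=[CH:4]1` is a conjugated diene within a six-membered ring, in which C6 and C2 each bear one hydrogen. Barriers from the reactant at its lowest located minimum, in electronic energy, in the gas phase, on geometries optimised at B3LYP-D3(BJ)/def2-SVP. The barrier of this step: 32.2 kcal/mol at B3LYP-D3(BJ)/def2-SVP; 39.1 kcal/mol at ωB97M-V/def2-TZVP; the move, +6.9 kcal/mol. The 244 steps of its class computed alike show +6.9 kcal/mol in the median for that change, eight of ten between +6.3 kcal/mol and +7.3 kcal/mol: this step lies inside that span. Take the barrier at B3LYP-D3(BJ)/def2-SVP of a next step computed alike and add the median of its class; the barrier at ωB97M-V/def2-TZVP should lie within 0.6 kcal/mol of that: the sum lay that near in eight of ten or more of the steps counted. With nothing added this step's barriers at B3LYP-D3(BJ)/def2-SVP and at ωB97M-V/def2-TZVP lie 6.9 kcal/mol apart; the class's median added gives a sum of 39.1 kcal/mol, 0.0 kcal/mol away: within the allowance. The 244 steps counted do not include this step.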